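Read the two molecules as drawn, and ask which groups sit on or next to the reacting atoms: `[CH3:4][OH:1].CC(C)OC[CH:2]=[O:9]>>[CH2:4]=[O:1].CC(C)OC[CH2:2][OH:9]`. As drawn, from left to right, this step is an uncatalysed transfer of two hydrogens from an alcohol to a carbonyl group.

On the left stand methanol and an aldehyde. What does methanol bring? Its carbon, C4, carries O1 and three hydrogens, and one of those hydrogens is H4. Its oxygen, O1, carries H1. C4 bears hydrogens and O1 alone, with no carbon group on it. And the aldehyde? Its carbonyl group is made of C2 and O9, joined by a double bond. C2 carries one hydrogen of its own, and its remaining bond goes to a methylene carbon. That methylene carbon carries the ether oxygen, which in turn carries an isopropyl group. So you find an ether oxygen two bonds away from C2, while O9 is bonded to C2 alone.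

Which bonds must change? Two bonds break: H4-C4 on the carbon of methanol and O1-H1 on its oxygen. Two bonds form: H4-C2 and H1-O9. What about the two links between carbon and oxygen at the reacting atoms? C4-O1 rises to a double bond, and C2-O9 drops to a single bond. Which atoms stay out of all this? The isopropyl group, the ether oxygen and the methylene carbon keep every bond they have as drawn, and so do the two remaining hydrogens on C4.

What stands on the right? Formaldehyde, whose C4 bears two hydrogens, and a primary alcohol, whose C2 now bears the former H4 and whose O9 now bears the former H1.

Electronic energies in the gas phase, barriers from the separated molecules; both levels on geometries from B3LYP-D3(BJ)/def2-SVP. The barrier of this step: 22.8 kcal/mol at B3LYP/def2-SVP; 19.5 kcal/mol at B3LYP-D3(BJ)/def2-SVP; the move, -3.3 kcal/mol. The class's own record, 51 steps computed alike: a median move of -5.2 kcal/mol, eight of ten from -6.9 kcal/mol to -4.1 kcal/mol: this step lies over the upper end of that span. For a next step of this class computed alike: add the class's median to the barrier at B3LYP/def2-SVP and allow for 1.7 kcal/mol: in eight of ten or more of these steps the sum lay that near the barrier at B3LYP-D3(BJ)/def2-SVP. For this step the sum did not come within the allowance: 17.6 kcal/mol, 1.9 kcal/mol from its barrier at B3LYP-D3(BJ)/def2-SVP; taken as it is, the barrier at B3LYP/def2-SVP misses that at B3LYP-D3(BJ)/def2-SVP by 3.3 kcal/mol; this step is one of the 51 steps counted. This step's barrier is better taken from ωB97M-V/def2-TZVP, which on the same geometries gives 28.4 kcal/mol.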